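The bonds to be made and broken carry their atom labels in the reaction as drawn, `CCC(=O)[C:7]1=[C:5](OC)[CH2:3][N:1]=[N:4][CH2:8]1>>CCC(=O)[C:7]([C:5](OC)=[CH2:3])=[CH2:8].[N:1]#[N:4]`. Two bonds break, C3-N1 and C8-N4. Every other change on the list is a change of order between atoms already joined. C3-C5 rises to a double bond. C7-C8 rises to a double bond. C5-C7 drops to a single bond. N4-N1 rises to a triple bond.

The reactant `CCC(=O)[C:7]1=[C:5](OC)[CH2:3][N:1]=[N:4][CH2:8]1` is a six-membered ring of four carbons and two nitrogens. The two nitrogens are neighbours, and N1 and N4 share a double bond. Each nitrogen carries one methylene carbon: N1 holds C3 and N4 holds C8. Across the ring from the nitrogens, C5-C7 is drawn as a double bond. C5 bears the methoxy group and C7 the propanoyl group, whose carbonyl carbon is attached directly to the ring. Both groups are carried over as drawn.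

With C3-N1 and C8-N4 broken, nothing links the nitrogen pair to the carbons, so the ring opens and one molecule gives two. The nitrogen pair leaves as `[N:1]#[N:4]`, with a triple bond between N1 and N4. The four carbons stay in one chain, running C3, C5, C7, C8. The product `[CH2:3]=[C:5](OC)[C:7](=[CH2:8])C(=O)CC` is a diene with C3-C5 and C7-C8 as its double bonds and C5-C7 as the single bond between them. The methylene carbons C3 and C8 are its two ends, and the methoxy and propanoyl groups stand on the inner carbons, C5 and C7. In the calculation all of this belongs to one step, with one saddle point between the ring and the two products.

How high does that saddle point stand? Energies are electronic, at B3LYP-D3(BJ)/def2-SVP; the barrier is counted from the minimum at the reactant end of the path; each number in a solvent rests on single points at the gas-phase geometries and is set against the gas phase; 0.5 kcal/mol or less counts as about the same. The calculation gives a barrier of 10.2 kcal/mol in the gas phase. For acetonitrile, the conductor-like model raises the barrier by 3.1 kcal/mol; SMD raises it by 4.1 kcal/mol. For toluene, the conductor-like model raises the barrier by 1.7 kcal/mol; SMD raises it by 2.2 kcal/mol. Acetonitrile leaves the barrier 1.4 kcal/mol above where toluene leaves it, both in the conductor-like model. The charges are IAO charges. The labelled atoms are the ring atoms of the reactant as drawn, N1, N4, C3, C5, C7 and C8, and at them C3-N1 and C8-N4 break, C3-C5 and C7-C8 rise to double bonds, N4-N1 rises to a triple bond and C5-C7 drops to a single bond. Signs aside, the labelled atoms bear about as much charge at the transition state as at the reactant end of the path. Of every 100 steps computed alike whose labelled atoms bear about as much charge, signs aside, at the transition state, acetonitrile in the conductor-like model lowers the barrier in 51, leaves it about the same in 33 and raises it in 16: this step is one of the 16 with the higher barrier; in SMD acetonitrile raises this step's barrier.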